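`C[C-:3]([N+:5](c1cccnc1)=[CH2:8])[CH:7]=[C:1](C)[CH3:9]`

One position varies in this series, the group on N5, and four groups are tried there: 3-pyridyl, 4-pyridyl, cyclopropyl and methoxymethyl. The remainder of the molecule is drawn alike in all four. C3 bears a methyl group, and C1 bears two methyl groups, one of which is C9.

What does the reaction do to such a molecule? The 3-pyridyl member shows the change that all four share: `C[C-:3]([N+:5](c1cccnc1)=[CH2:8])[CH:7]=[C:1](C)[CH3:9]>>C/[C:3]([N:5](c1cccnc1)[CH3:8])=[CH:7]/[C:1](C)=[CH2:9]`. In the reactant, N5 carries a formal positive charge and a double bond to the methylene carbon C8. Its other neighbour in the chain, C3, carries a formal negative charge, and C7 is doubly bonded to C1. The atoms C9, C1, C7, C3, N5 and C8 form a chain, with H9 on C9 at one end. H9-C8 forms and H9-C9 breaks, in one step, and the hydrogen thus passes from one end of the chain to the other. In the drawn product, C8 has become a methyl group on N5 and both formal charges are gone. C9-C1 rises to a double bond and C7-C3 rises to a double bond, while C1-C7 drops to a single bond and N5-C8 drops to a single bond.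

Where does the varied group sit relative to these atoms? It is bonded to N5, the neighbour of C8, the carbon that takes up H9. The group holds no bond to H9 in either drawn structure. By what they have in common, the members fall into two pairs. The reactants `C=[N+](c1cccnc1)[C-](C)C=C(C)C` and `C=[N+](c1ccncc1)[C-](C)C=C(C)C` each carry a six-membered ring with one ring nitrogen, attached to the rest of the molecule through a ring carbon. Those two differ in the place of the ring nitrogen: in the 3-pyridyl group one carbon stands between it and the attached carbon, and in the 4-pyridyl group it stands opposite the attached carbon. The reactants `C=[N+]([C-](C)C=C(C)C)C1CC1` and `C=[N+](COC)[C-](C)C=C(C)C` carry a saturated carbon at the point of attachment. In the cyclopropyl group that carbon belongs to a ring of three carbons, and in the methoxymethyl group it is an open-chain methylene carbon bonded to an oxygen that bears a methyl group.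

How high is the climb to the saddle point in each of these, and does the change of group on N5 show in it? Throughout, energies are given in electronic energy at ωB97M-V/def2-TZVP//B3LYP-D3(BJ)/def2-SVP in the gas phase and a barrier is counted from the reactant at its lowest located minimum, unless something else is named. In rising order of the barrier in electronic energy above the reactant at its lowest located minimum at ωB97M-V/def2-TZVP//B3LYP-D3(BJ)/def2-SVP in the gas phase: the 3-pyridyl member, 7.7 kcal/mol, and the cyclopropyl member, 7.7 kcal/mol, and the 4-pyridyl member, 7.8 kcal/mol, and the methoxymethyl member, 7.8 kcal/mol, about the same. The series spans a range of 0.1 kcal/mol between the lowest and the highest value of the barrier in electronic energy above the reactant at its lowest located minimum at ωB97M-V/def2-TZVP//B3LYP-D3(BJ)/def2-SVP in the gas phase in the series.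

A second quantity comes next. Both ends of the path are drawn, a reactant with two opposite formal charges and a neutral product with two carbon-carbon double bonds in a row along the chain. How much energy separates these two ends, and does the group on N5 show there? In rising order of the reaction energy in electronic energy between the reactant and the product, each at its lowest located minimum at ωB97M-V/def2-TZVP//B3LYP-D3(BJ)/def2-SVP in the gas phase: the 4-pyridyl member, -34.2 kcal/mol; the 3-pyridyl member, -30.9 kcal/mol; the methoxymethyl member, -27.7 kcal/mol, and the cyclopropyl member, -27.5 kcal/mol, about the same.

The third question concerns the moving hydrogen at the saddle point. How distant is H9 from C9, the carbon that gives it up, and from C8, the carbon that receives it? H9-C9 at the transition state of the 3-pyridyl member, 1.25 Å, is shorter than H9-C8, 1.57 Å. Turning to the other ring with a nitrogen in it, H9-C8 at the transition state of the 4-pyridyl member, 1.59 Å, is longer than H9-C9, 1.24 Å. In the pair with a saturated carbon on N5, H9-C8 at the transition state of the cyclopropyl member, 1.56 Å, is longer than H9-C9, 1.25 Å, and H9-C9 at the transition state of the methoxymethyl member, 1.25 Å, is shorter than H9-C8, 1.57 Å.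

A distance says where H9 stands. It leaves open how much of each bond's change has happened by then, and for that the measure is the bond order. Here, bond orders are Wiberg bond orders in the IAO basis, at B3LYP-D3(BJ)/def2-SVP. How far has H9-C8 come in each member, and how far has H9-C9 gone? H9-C8 stands at 28% of its change in bond order at the transition state of the 3-pyridyl member, and H9-C9 stands at 29% of its change in bond order. Setting the two against each other, H9-C9 and H9-C8 are about equally far along at the transition state of the 3-pyridyl member.

With the ring nitrogen moved to the opposite position, the pair of values reads differently: H9-C8 stands at 26% of its change in bond order at the transition state of the 4-pyridyl member, and H9-C9 stands at 28% of its change in bond order. Setting these against each other, at the transition state of the 4-pyridyl member, H9-C9 and H9-C8 are about equally far along.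

The three-membered ring comes next. H9-C8 stands at 29% of its change in bond order at the transition state of the cyclopropyl member, and H9-C9 stands at 30% of its change in bond order. For the balance of the pair, at the transition state of the cyclopropyl member, H9-C9 and H9-C8 are about equally far along.

The open chain with its oxygen remains. H9-C8 stands at 28% of its change in bond order at the transition state of the methoxymethyl member, and H9-C9 stands at 30% of its change in bond order. Here too the balance can be stated: at the transition state of the methoxymethyl member, H9-C9 and H9-C8 are about equally far along.

One question is left. Where on the path between the charged reactant and the neutral product does the saddle point stand? In the calculation, the transition state is early in all four members.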